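`[H]/N=[C:5](/C)[O:7][CH2:8][C:9]#C`

Which groups sit at the reacting atoms? C5 carries a methyl group and a doubly bonded nitrogen with one hydrogen on it, and its third neighbour is O7; C8 is a methylene carbon between O7 and C9; C9 is the inner carbon of a terminal alkyne: `[H]/N=[C:5](/C)[O:7][CH2:8][C:9]#C>>[O:7]=[CH2:8].[H]/N=[C:5](/C)[C:9]#C`.

The steps of one class all share one pattern of changing bonds between the same elements; in this step a carbon-carbon bond forms, a carbon-carbon bond breaks, a carbon-oxygen bond breaks and a carbon-oxygen single bond becomes a double bond; the members are steps that start from one molecule, taken from two public data sets and computed anew. Of a structure only the changing bonds, and which of them have an atom in common, decide on membership; 10 non-hydrogen atoms is the largest member's size.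

Which molecules are these? The reactant is an imidate ester, with O7 as the link between the imine carbon C5 and the propargyl chain. The products are formaldehyde and an imine with an alkyne on its carbon.

Which bonds change? C5-O7 breaks, C8-C9 breaks, C5-C9 forms, and C8-O7 rises to a double bond.

Where do these bonds meet? Each of the four joins two of the atoms C5, O7, C8 and C9, and at the saddle point these reacting atoms form a ring of four atoms.

What is new in the products? C5 now bears C9 in place of O7, and the alkyne stands directly on the imine carbon. C8 and O7 form the carbonyl group of formaldehyde, a separate molecule.

In this class one molecule passes through the saddle point; its barriers here are measured from the minimum at the reactant end of the path, at B3LYP-D3(BJ)/def2-SVP, gas phase, on that level's own geometries and harmonic frequencies. No vibration is ever at rest; what all of them keep at absolute zero is the zero-point energy, and its change enters the barrier. This step has an electronic barrier of 83.8 kcal/mol; with zero-point energy it stands at 79.5 kcal/mol: a correction of -4.3 kcal/mol. Four in five of 101 counted steps of the class show a correction from -4.4 kcal/mol to -2.2 kcal/mol, median -3.2 kcal/mol; this step's correction lies inside that range. With 3.2 kcal/mol taken off, the electronic barrier met the barrier with zero-point energy within 1.2 kcal/mol in at least four of five counted steps; the same serves for a further step of the class. For this step the median correction gives 80.6 kcal/mol, the computed barrier 79.5 kcal/mol: a gap of 1.1 kcal/mol, inside the margin.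

How often such an estimate holds was counted on some computed cases of the class; for further cases it may hold less often.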